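Question: for the loss of dihydrogen from `C[C@H:3]1C[N:1]1[CH2:9]C#N`, how high is the barrier, and how does that number move when the level of theory is changed while the structures stay as they were optimised?

Answer. Three bonds have to be dealt with as drawn. C9-H9 breaks, C3-H3 breaks, and H3-H9 forms. The labelled reactant is `C[C@H:3]1C[N:1]1[CH2:9]C#N`. In it N1 belongs to a ring of three atoms, of which C3 is another member. C3 carries a methyl group and the hydrogen H3. Outside the ring, N1 is bonded to C9, which carries a cyano group and the hydrogen H9. The two hydrogens that leave therefore sit on the two carbon atoms that flank N1. Once they have gone, the drawn products are `[H][H]` and `C[C:3]1=[N+:1]([CH-:9]C#N)C1`. In this second product C3-N1 rises to a double bond, N1 bears a formal positive charge and C9 a formal negative charge; the small ring is still there. At the saddle point the reacting atoms N1, C3, H3, H9 and C9 form a ring of five atoms.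

Two things are open. How much energy does it take to reach this saddle point? And by how much does the answer move from one level to another?

An energy needs a convention, and here what follows is electronic energy at B3LYP-D3(BJ)/def2-SVP in the gas phase wherever nothing else is named, with each barrier counted from the minimum at the reactant end of the path. The saddle point and the minima on both sides of it were optimised at that level; each further level is a single point on those structures.

For the geometry's own level the calculation gives a barrier of 74.9 kcal/mol in electronic energy above the minimum at the reactant end of the path at B3LYP-D3(BJ)/def2-SVP in the gas phase. The energy between the two ends of the path comes out as a reaction energy of 59.8 kcal/mol in electronic energy between the minima at the two ends of the path at B3LYP-D3(BJ)/def2-SVP in the gas phase.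

The nearest level by name is the same one with its dispersion term taken away. There the calculation gives a barrier of 76.7 kcal/mol in electronic energy above the minimum at the reactant end of the path at B3LYP/def2-SVP//B3LYP-D3(BJ)/def2-SVP in the gas phase. As for the term itself, at B3LYP-D3(BJ)/def2-SVP, in electronic energy, the D3(BJ) dispersion term lowers the barrier, counted from the minimum at the reactant end of the path, by 1.8 kcal/mol. For the step as a whole this level yields a reaction energy of 59.5 kcal/mol in electronic energy between the minima at the two ends of the path at B3LYP/def2-SVP//B3LYP-D3(BJ)/def2-SVP in the gas phase.

Next comes the first of the two levels with another basis set. The calculation finds a barrier of 85.1 kcal/mol in electronic energy above the minimum at the reactant end of the path at M06-2X/def2-TZVP//B3LYP-D3(BJ)/def2-SVP in the gas phase. Set against the starting level, going from B3LYP-D3(BJ)/def2-SVP to M06-2X/def2-TZVP//B3LYP-D3(BJ)/def2-SVP, in electronic energy in the gas phase, raises the barrier, counted from the minimum at the reactant end of the path, by 10.3 kcal/mol. The calculation also gives a reaction energy of 65.6 kcal/mol in electronic energy between the minima at the two ends of the path at M06-2X/def2-TZVP//B3LYP-D3(BJ)/def2-SVP in the gas phase.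

The remaining level is treated in the same way. The calculation finds a barrier of 85.8 kcal/mol in electronic energy above the minimum at the reactant end of the path at ωB97M-V/def2-TZVP//B3LYP-D3(BJ)/def2-SVP in the gas phase, and it gives a reaction energy of 69.4 kcal/mol in electronic energy between the minima at the two ends of the path at ωB97M-V/def2-TZVP//B3LYP-D3(BJ)/def2-SVP in the gas phase. Set against the starting level, going from B3LYP-D3(BJ)/def2-SVP to ωB97M-V/def2-TZVP//B3LYP-D3(BJ)/def2-SVP, in electronic energy in the gas phase, raises the barrier, counted from the minimum at the reactant end of the path, by 10.9 kcal/mol.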